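Let us write the step on the board: `c1n[c:9](nc(c1)C(c1ccc(OC)cc1)=O)[Cl:5].c1c[c:7](ccc1)[O-:1]>>c1n[c:9](nc(c1)C(=O)c1ccc(cc1)OC)[O:1][c:7]1ccccc1.[Cl-:5]`. The forecaster reasoned that C9 would be strongly electron-poor because it sits between the two ring nitrogens. The forecaster expected negative charge entering the ring to rest on both of them. The step is an attack of an anion at an aromatic carbon that bears a halogen. We call the chlorinated molecule the substrate and its partner the phenoxide. We read two changes off the drawing ourselves: C9-O1 forms and C9-Cl5 breaks.

Let us stay with the forecaster a while. The forecaster argued that the aroyl carbonyl would withdraw electrons and lower the ring's acceptor orbital. The methoxy group on the distant ring was expected to temper this slightly. In the gas phase a bare phenoxide should be a strong nucleophile, but its charge should be spread into its ring. The forecaster reasoned that the partners would have to give up some of their favourable binding to react. The forecaster judged the substrate highly activated and inferred a figure for the barrier from that.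

The forecaster then turned to the two changing bonds. The forecaster pictured a carbon-oxygen contact that should be long at the saddle point. The forecaster expected the bond to chlorine to be stretched there, as the ring would take up much of the charge and chloride would begin to depart.

Now we turn to the calculation. Structures and energies rest on a neural network potential named OrbMol v2. Barriers count from the partners' complex, in gas-phase electronic energy. Our step has a 12.3 kcal/mol barrier. The blind forecast of 9.0 kcal/mol for the barrier ended up 3.3 kcal/mol too low. Beside the barrier we can write a reaction energy that comes to -18.3 kcal/mol from the first minimum to the last, where the products remain together as one complex. One conformer and arrangement of the partners was followed, and a lower one is not ruled out.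

Next we look at the bonds themselves. GFN2-xTB supplied both the charges and the Wiberg bond orders. Looking at the two partners, the substrate has taken up electron density at the transition state, and the phenoxide has given up electron density at the transition state. On the phenoxide we note a bond order of 1.21 for C7-O1 at the saddle.

C9-O1 is the new bond, so we take it up here. On the board goes a C9-O1 distance of 1.36 Å at the product end. Beside it we write a bond order of 0.48 for C9-O1 at the saddle and a C9-O1 distance of 1.81 Å at the saddle point. The forecast of 1.90 Å for C9-O1 was 0.09 Å too long.

That leaves C9-Cl5, the bond that breaks. Our board now gets a C9-Cl5 distance of 1.75 Å at the path's reactant end. Next to it we put a bond order of 0.89 for C9-Cl5 at the transition state and a C9-Cl5 distance of 1.79 Å at the saddle point. The guess of 2.00 Å for C9-Cl5 came out 0.21 Å too long. The potential mimics ωB97M-V with def2-TZVPD. The energy of the saddle point was lowered by three tenths of a kcal/mol, to match DFT on like steps.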